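I start at the reactant end of the path, where no bond has started to change. The whole step, labels on the reacting atoms, is `Clc1cccc(-c2ccc[c:5]([N+:6]#[C-:8])c2)c1>>Clc1cccc(-c2ccc[c:5]([C:8]#[N:6])c2)c1`. The step drawn here, read from left to right, is a rearrangement of an isocyanide to a nitrile.

I take the left side and read it atom by atom. Two benzene rings are joined by a single bond. Each ring has six atoms. One ring carries a chlorine. The other carries a group of two atoms at C5. N6 sits on the ring and C8 is the outer atom, and a triple bond joins N6 to C8. N6 has a formal plus charge. C8 has a formal minus charge.

Now the right side. C5 holds C8, and N6 is the outer atom. A triple bond joins the two atoms here as well. The formal charges are gone. The ring with the chlorine carries no changing bond, so I set it aside.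

That gives me my list. C5-N6 breaks. C5-C8 forms. The two atoms of the group swap places on C5, and these two bonds are all I have to follow.

What do I need to settle? How high is the barrier? Where on the path does the transition state lie? Do the two bonds change together, or one after the other? And where does the product end lie in energy against the reactant end?

I fix my terms before I touch a number. What follows is electronic energy at B3LYP-D3(BJ)/def2-SVP in the gas phase wherever nothing else is named, with each barrier counted from the minimum at the reactant end of the path. By bond order is meant the Wiberg bond order in the IAO basis, by charge the IAO charge.

My gauge is a pair of distances from C5, one to C8 and one to N6, each with its bond order. I read that pair on the way up. At 26% of the stretch of the path in which the bonds change the electronic energy at B3LYP-D3(BJ)/def2-SVP in the gas phase is 31.7 kcal/mol above the minimum at the reactant end of the path, with C5-C8 at 2.02 Å (bond order 0.20), C5-N6 at 1.49 Å (0.85).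

Next I take my question about the two bonds. I want the place on the path where each one reaches its midpoint. C5-C8 is half changed at 54% of the stretch of the path in which the bonds change, and C5-N6 is half changed at 57% of that stretch. Along the path the bonds change in one stage.

Now I go to the top of the climb. Where is it? The transition state lies at 63% of the stretch of the path in which the bonds change. Judged by how far the bond changes have come, the transition state is late.

How high is that top? The climb comes out as a barrier of 42.2 kcal/mol in electronic energy above the minimum at the reactant end of the path at B3LYP-D3(BJ)/def2-SVP in the gas phase. Beside it stands a barrier of 37.1 kcal/mol in electronic energy above the minimum at the reactant end of the path at ωB97M-V/def2-TZVP//B3LYP-D3(BJ)/def2-SVP in the gas phase.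

I step past the transition state and look at the same pair of distances from C5 again, with their bond orders. At 74% of the stretch of the path in which the bonds change the electronic energy at B3LYP-D3(BJ)/def2-SVP in the gas phase is 40.3 kcal/mol above the minimum at the reactant end of the path, with C5-C8 at 1.58 Å (bond order 0.81), C5-N6 at 1.92 Å (0.28). At 74% of that stretch the path is not yet at its end: the energy there lies 59.5 kcal/mol above the minimum at the product end of the path. The calculation gives a reaction energy of -19.2 kcal/mol in electronic energy between the minima at the two ends of the path at B3LYP-D3(BJ)/def2-SVP in the gas phase.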